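Look at the reaction as drawn, and start with the groups that sit on the reacting atoms: `[BH3-:4][NH3+:1].CC(C)(C)/[CH:2]=[N:9]/C>>[BH2:4][NH2:1].CC(C)(C)[CH2:2][NH:9]C`. The step drawn here, read from left to right, is a transfer of two hydrogens from an amine borane to an imine. On the left stands `[BH3-:4][NH3+:1]`, with B4 joined to N1. What does B4 carry? Three hydrogens, H4 among them, and the drawing gives this boron a formal negative charge. N1 carries three hydrogens as well, H1 among them, and the drawing gives this nitrogen a formal positive charge. Its partner is `C/[N:9]=[CH:2]/C(C)(C)C`, with a double bond between C2 and N9. What sits on those two atoms? C2 bears a tert-butyl group and one hydrogen. N9 bears a methyl group and carries no hydrogen at all.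

Now, which bonds have to change? Two bonds break, H1-N1 and B4-H4. Two bonds form, H1-N9 and H4-C2. Where does each hydrogen go, then? The one on N1 passes to N9, so it ends on nitrogen again, and the one on B4 passes to C2, so it ends on carbon. C2-N9 drops to a single bond.

And what is new on the right? In `C[NH:9][CH2:2]C(C)(C)C`, C2 now bears two hydrogens beside its tert-butyl group, and N9 bears the former H1 beside its methyl group. In `[BH2:4][NH2:1]`, B4 and N1 each retain two hydrogens, and both atoms stand neutral as drawn.

Electronic energies in the gas phase, barriers from the separated molecules; both levels on geometries from B3LYP-D3(BJ)/def2-SVP. -8.0 kcal/mol: by so much this step's barrier moves from B3LYP/def2-SVP, 12.8 kcal/mol, to B3LYP-D3(BJ)/def2-SVP, 4.8 kcal/mol. That move has a median of -7.4 kcal/mol in its class (52 steps computed alike) and runs from -8.0 kcal/mol to -6.5 kcal/mol in eight of ten: this step lies at the lower edge of that span. A next step of this class computed alike: its barrier at B3LYP/def2-SVP plus the class's median, give or take 0.9 kcal/mol, is what to expect at B3LYP-D3(BJ)/def2-SVP: it held in eight of ten or more of these steps. For this step too the sum came within the allowance: 5.4 kcal/mol, 0.6 kcal/mol from its barrier at B3LYP-D3(BJ)/def2-SVP; taken as it is, the barrier at B3LYP/def2-SVP misses that at B3LYP-D3(BJ)/def2-SVP by 8.0 kcal/mol; this step is itself among the 52 steps counted. This step's barrier is better taken from ωB97M-V/def2-TZVP, which on the same geometries gives 11.9 kcal/mol.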